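Start with the structures: `c1ccc([C:1]2=[CH:8][CH:5]=[CH:11][CH2:10][CH2:6]2)nc1.Cl[C:13]#[CH:3]>>c1ccc(-[c:1]2[cH:6][cH:10][cH:11][cH:5][cH:8]2)nc1.Cl[CH:13]=[CH2:3]`. The pyridine ring sits on C1, and C1 is bonded to C6, the carbon that carries H6. C10 carries H10 and stands between C6 and C11. In the other molecule, chlorine sits on C13, and C3 carries a hydrogen of its own. H6 moves to C13, the carbon bearing chlorine, while H10 moves to C3. H10-C10 breaks and C6-H6 breaks; H10-C3 forms and H6-C13 forms. C3-C13 is drawn triple on the left and double on the right. The carbon ring has six atoms on both sides and is drawn as a benzene ring on the right.

As drawn, from left to right, this step is a transfer of two hydrogens from a cyclohexadiene to an alkyne, drawn as one step.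

What has to be known before anyone quotes a barrier for this? How high is the saddle point between the two sides? Which kind of energy is being quoted, and from which zero? How far does the answer move with the level of theory? Where does the step end?

Any figure needs its convention stated. What follows is electronic energy at ωB97M-V/def2-TZVP on geometries from B3LYP-D3(BJ)/def2-SVP in the gas phase, with each barrier counted from the separated molecules, wherever nothing else is named. On that footing the calculation finds a barrier that comes to 31.9 kcal/mol in electronic energy above the separated molecules at ωB97M-V/def2-TZVP//B3LYP-D3(BJ)/def2-SVP in the gas phase.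

What happens to that figure once the kind of energy is questioned? Counting zero-point energy brings a barrier that comes to 29.1 kcal/mol in electronic energy with zero-point energy above the separated molecules at ωB97M-V/def2-TZVP//B3LYP-D3(BJ)/def2-SVP in the gas phase.

The enthalpy of activation is the enthalpy of the transition state minus that of the reactants. For this step the calculation arrives at a barrier that comes to 28.5 kcal/mol in enthalpy above the separated molecules at ωB97M-V/def2-TZVP//B3LYP-D3(BJ)/def2-SVP in the gas phase.

Free energy is the next kind to ask about, and its plainest form is a barrier that comes to 39.9 kcal/mol in free energy (harmonic, 1 atm) above the separated molecules at ωB97M-V/def2-TZVP//B3LYP-D3(BJ)/def2-SVP in the gas phase. Put as a shift, the barrier, counted from the separated molecules, rises by 8.0 kcal/mol when free energy (harmonic, 1 atm) takes the place of electronic energy at B3LYP-D3(BJ)/def2-SVP in the gas phase.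

Does the treatment of the low modes change this? With low modes after Grimme, the figure is a barrier that comes to 40.7 kcal/mol in free energy (low modes after Grimme, 1 atm) above the separated molecules at ωB97M-V/def2-TZVP//B3LYP-D3(BJ)/def2-SVP in the gas phase.

What remains is the standard state. In the harmonic treatment, that choice yields a barrier that comes to 38.0 kcal/mol in free energy (harmonic, 1 M) above the separated molecules at ωB97M-V/def2-TZVP//B3LYP-D3(BJ)/def2-SVP in the gas phase. With the Grimme treatment of the low modes, the same choice yields a barrier that comes to 38.8 kcal/mol in free energy (low modes after Grimme, 1 M) above the separated molecules at ωB97M-V/def2-TZVP//B3LYP-D3(BJ)/def2-SVP in the gas phase.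

Now hold the geometries fixed and ask what other levels say. The barrier in electronic energy above the separated molecules in the gas phase, always with the saddle point and the minima on both sides as optimised at B3LYP-D3(BJ)/def2-SVP, comes to 20.8 kcal/mol at B3LYP-D3(BJ)/def2-SVP, 18.8 kcal/mol at PBE0-D3(BJ)/def2-SVP, 30.3 kcal/mol at ωB97X-D/def2-TZVP and 31.9 kcal/mol at ωB97M-V/def2-TZVP.

How large is each shift against the level that supplied the geometries? Set against B3LYP-D3(BJ)/def2-SVP, PBE0-D3(BJ)/def2-SVP//B3LYP-D3(BJ)/def2-SVP lowers the barrier, counted from the separated molecules, by 2.0 kcal/mol; both barriers are in electronic energy in the gas phase. Set against B3LYP-D3(BJ)/def2-SVP, ωB97X-D/def2-TZVP//B3LYP-D3(BJ)/def2-SVP raises the barrier, counted from the separated molecules, by 9.5 kcal/mol; both barriers are in electronic energy in the gas phase.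

Where does the step lead? The step has a -60.7 kcal/mol reaction energy in electronic energy between the minima at the two ends of the path at B3LYP-D3(BJ)/def2-SVP in the gas phase. It also has a -57.7 kcal/mol reaction energy in electronic energy between the minima at the two ends of the path at ωB97M-V/def2-TZVP//B3LYP-D3(BJ)/def2-SVP in the gas phase.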